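`CC(C)/[CH:7]=[S+:6]/[O-:3].CCO[C:5](C)=[CH2:2]>>CCO[C@:5]1(C)[C@H:7](C(C)C)[S:6][O:3][CH2:2]1`

`CC(C)/[CH:7]=[S+:6]/[O-:3].CC[C:5](C)=[CH2:2]>>CC[C@:5]1(C)[C@H:7](C(C)C)[S:6][O:3][CH2:2]1`

One class holds both reactions shown: taken from left to right as drawn, either one is a 1,3-dipolar cycloaddition of a sulfine (a thiocarbonyl oxide) to an alkene.

The ethoxy member and the ethyl member share one molecule on the left-hand side: the sulfine, in which C7 carries an isopropyl group and a hydrogen and is doubly bonded to S6, while the positively charged S6 is bonded to the negatively charged O3. The other molecule on the left-hand side of each reaction is an alkene, with C5 doubly bonded to the methylene carbon C2; C5 also carries a methyl group and the group that varies. The right-hand side of each reaction holds a single uncharged molecule with a five-membered ring, which runs through C5, C7, S6, O3 and C2. In both reactions two bonds form, C7-C5 and O3-C2. C7-S6 drops to a single bond, C5-C2 drops to a single bond, and the formal charges on S6 and O3 are gone. The one group that is changed stands on C5, an atom whose bonds change: the ethoxy member has an ethoxy group there, attached through its oxygen, and the ethyl member has an ethyl group, attached through a carbon. On the right-hand side this group sits on the ring atom C5, which is bonded to C7 and C2.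

Reaction energies are ranked with their signs, the more negative being the lower, and not ranked at 1.0 kcal/mol or less apart; the level B3LYP-D3(BJ)/def2-SVP and the gas phase are common to the four reaction energies; either member's reaction energy is a difference between the separate, relaxed molecules of the two sides: right-hand side less left-hand side; the same structures, optimised at B3LYP-D3(BJ)/def2-SVP, are used for both kinds of energy, and the harmonic frequencies come from that level; free energy is meant at 298.15 K, with each molecule as an ideal gas at 1 atm; two molecules end as one in both reactions: translation and rotation are given up for vibration, a loss of entropy that the free energy counts and the electronic energy does not. The ethoxy member's reaction energy in electronic energy amounts to -36.2 kcal/mol, the ethyl member's to -39.6 kcal/mol: the ethyl member is lower in reaction energy by 3.4 kcal/mol. For the reaction energy in free energy the calculation returns -16.7 kcal/mol for the ethoxy member and -20.3 kcal/mol for the ethyl member, so that the ethyl member lies 3.6 kcal/mol lower. Run the ethyl member's reaction forwards and the ethoxy member's backwards, on paper: the energy of that exchange is the ethyl member's reaction energy less the ethoxy member's. The shifts from electronic energy to free energy are +19.5 kcal/mol (the ethoxy member) and +19.3 kcal/mol (the ethyl member); with its sign, the difference is -3.4 kcal/mol before and -3.6 kcal/mol after the change, 0.2 kcal/mol apart. In this class, where 480 pairs of 376 reactions are counted, 0.5 kcal/mol is the median size of a difference's change, 18.6 kcal/mol that of a reaction energy's shift; in eight pairs out of ten the change is 1.0 kcal/mol or less; a lower member can be named in electronic energy in 374 pairs: in free energy the same member is lower in 337, the other in none, and the call is too close in 37; this pair was itself counted. If a further pair from the class is to be judged, no correction is applied: the difference in electronic energy is taken over in free energy, and eight times out of ten that misses by 1.0 kcal/mol or less; in 337 of the 374 ranked pairs the lower member stays the same; one reaction energy alone shifts by 18.6 kcal/mol in the median, at least double the 0.5 kcal/mol of a difference; the 1.0 kcal/mol reflects how the differences scatter, not how accurate the harmonic treatment is. This pair: a change of 0.2 kcal/mol in the difference, within the 1.0 kcal/mol that covers eight pairs in ten; the ethyl member stays the lower member, in electronic energy and in free energy.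

How often such an estimate holds was counted on some computed cases of the class; for further cases it may hold less often.

A basis as small as def2-SVP describes oxidised sulfur poorly. On the same geometries the more reliable ωB97M-V/def2-TZVP gives electronic reaction energies of -27.1 kcal/mol for the ethoxy member and -31.3 kcal/mol for the ethyl member.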